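How do two separate reactions compare when their barriers are told from the electronic energy through to the free energy?

Begin with the two starting molecules: the first reaction starts from `N[C:7](=O)[CH2:8]O[CH:10]=[O:9]`, and the second reaction starts from `CC[C@H]1C[CH2:6][CH2:2][O:5]1`.

Read the opening molecule of the first reaction atom by atom. C7 bears an amino group and a doubly bonded oxygen, so C7 is the carbon of a primary amide. C7 is also bonded to C8, a methylene carbon with two hydrogens. C8 carries an oxygen that has no label, and this oxygen is bonded to C10. C10 has one hydrogen and a double bond to O9, so the far end of the molecule is a formate ester. I will call this molecule the amide ester. It is an open chain with no ring anywhere. Its hydrogens can be counted straight off the drawing: two on the nitrogen, two on C8, one on C10, which comes to five bonds to hydrogen.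

The opening molecule of the second reaction is a saturated ether: a ring of five atoms, four carbons and one oxygen, with an ethyl group on one ring carbon. That ring carbon is a stereocentre, drawn with a fixed configuration, and it is bonded to the ring oxygen O5. The other neighbour of O5 is C2, a methylene carbon, and H2 is one of its two hydrogens. C2 is bonded to C6, another methylene carbon, and one further methylene carbon links C6 back to the stereocentre. I will call this molecule the ring ether. It has twelve bonds to hydrogen, every one of them on carbon.

Now the right-hand sides. The first reaction ends at `N[C:7](=O)[O:9][CH:10]=[O+][CH2-:8]`. Go through it against the amide ester. C7-C8 breaks and C7-O9 forms in the same step, so the amide unit has moved from the methylene carbon onto the formyl oxygen. C10-O9 drops to a single bond. C7 now carries its amino group, its doubly bonded oxygen and O9, so C7 belongs to a carbamate unit at the end of the reaction. The oxygen that had no label holds a double bond to C10 in the product and bears a formal positive charge. C8, still bonded to that oxygen, is a methylene end with a formal negative charge. C10 keeps its hydrogen, C8 keeps two, and the nitrogen keeps two, so all five bonds to hydrogen stand on both sides.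

The second reaction ends at `CCC(C[CH3:6])[O+:5]=[CH-:2]`. Here C2-H2 breaks and C6-H2 forms, so H2 moves from C2 to its neighbour C6. C6-C2 breaks as well, and the ring opens. C6 is a methyl end in the product. The old stereocentre is now a carbon with two ethyl groups, the original one and a new one built from the ring methylene and C6, and the product drawing gives it no configuration. O5 stays on that carbon and bears a formal positive charge. C2 keeps one hydrogen and bears a formal negative charge, and C2-O5 rises to a double bond. The product again has twelve bonds to hydrogen, with H2 on a new carbon. At the saddle point of the second reaction, three of the four named atoms form a ring, and a bond that changes lies outside it.

Now compare the two drawings. Each reaction takes one neutral molecule to one molecule that is neutral overall and carries a pair of formal charges, plus on oxygen and minus on carbon. Each breaks one carbon-carbon bond. In each product a positively charged oxygen holds a double bond to a carbon. Nothing leaves in either reaction: each product holds every atom of its starting molecule. The contrasts are just as plain. The amide ester has a nitrogen and three oxygens, the ring ether one oxygen and no nitrogen. In the first reaction a whole amide unit migrates along an open chain, and no ring is drawn on either side. In the second reaction one hydrogen shifts and a ring opens. In the first product the negatively charged carbon hangs on the oxygen by a single bond, and the double bond runs to the formate carbon. In the second product the negatively charged carbon itself holds the double bond to oxygen.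

Across the pair, in the second reaction a hydrogen is among the atoms whose bonds form or break, in the first reaction none is; both start from one molecule and end as one; the two are paired because their electronic barriers lie within 5.0 kcal/mol, their heavy atoms within three, they share no molecule and are not of one class.

Each barrier is counted from the minimum at the reactant end of the path; all stand at ωB97M-V/def2-TZVP on geometries from B3LYP-D3(BJ)/def2-SVP in the gas phase. Zero-point and thermal terms come from a frequency calculation at B3LYP-D3(BJ)/def2-SVP, at 298.15 K.

For the first reaction, in kcal/mol: 86.4 in electronic energy, 84.0 with zero-point energy, 83.7 as an enthalpy, 85.3 as a free energy (harmonic, 1 atm), 84.7 as a free energy (low modes after Grimme, 1 M).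

The second reaction's barrier in kcal/mol: electronic energy 83.8; with zero-point energy 79.3; enthalpy 79.3; free energy (harmonic, 1 atm) 79.8; free energy (low modes after Grimme, 1 M) 79.4.

Each drawing has one molecule on its left and one on its right. A move of the standard state from 1 atm to 1 M changes neither free-energy barrier: one species goes in and one saddle point comes out in each reaction. Apart from the standard state, the last step moves the first reaction's barrier by about -0.6 and the second's by about -0.3 kcal/mol: the low modes' treatment after Grimme.

In electronic energy the first reaction's barrier is the higher by 2.6 kcal/mol, in free energy (low modes after Grimme, 1 M) by 5.3 kcal/mol: the gap has grown by 2.7 kcal/mol. Zero-point energy gives +2.1, the step to enthalpy -0.3, the step to free energy +1.1 and the last step -0.2 kcal/mol to the first reaction's barrier less the second's: in sum +2.7 kcal/mol, from +2.6 kcal/mol in electronic energy to +5.3 kcal/mol in free energy (low modes after Grimme, 1 M); a plus raises the first reaction's barrier against the second's. No other step moves the gap as far as zero-point energy does; among pairs of this kind (a hydrogen at the changing bonds in one reaction alone; both from one molecule to one) drawn as this one is, computed alike, in which one step leads at all, it is that step in 74 of every 100. Zero-point energy shifts the second reaction's barrier by -4.5 and the first reaction's by -2.4 kcal/mol; 2.1 kcal/mol lies between the two steps, and the lower one is the second reaction's.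

The bond C2-H2 sits in the ring ether of the second reaction, on the ring carbon bonded to O5. Above 2,500 cm-1 the first reaction has five modes in the reactant and five at the saddle point, the second twelve and eleven; in both the first count equals the number of bonds to hydrogen atoms; in the second reaction one bond to hydrogen breaks, C2-H2, and one such mode is missing at the saddle point; in the first reaction none breaks and none is missing.

Each bond to hydrogen in the two drawings has its stretch, and beside those stretches stands everything else: the modes above 2,500 cm-1 move the first reaction's barrier by +0.4 and the second's by -4.3 kcal/mol: the second reaction's part is the lower by 4.7 kcal/mol; all other modes together move the first's by -2.8 and the second's by -0.2 kcal/mol.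

Among the hydrogens of our pair, the one that changes its carbon sits in the ring ether: in this pair, as in 79 of 100 of its kind, the lower zero-point step is that of the reaction with a hydrogen among the atoms whose bonds form or break; here every pair of the kind is counted, whichever step leads, and only the two zero-point steps are compared.

Stretches of bonds to hydrogen make up the modes above 2,500 cm-1; the second reaction's saddle point has one such stretch fewer than the reactant, that of the bond to hydrogen that breaks, and that stretch's zero-point energy comes off the barrier; the modes above 2,500 cm-1 put 4.7 kcal/mol between the two zero-point steps, and all other modes together take back 2.6 kcal/mol of it.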